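`[CH:1]#[N+:3][CH2-:9].c1ccc(CC[C:7]#[CH:6])cc1`

How does exchanging one group on a terminal alkyne alter the barrier and the transition state of its ring closure with a single partner?

The single change is this: the benzyl member carries a benzyl group on the methylene bound to C7, and the acetyl(methyl)amino member carries an acetyl(methyl)amino group on that methylene. The two alkynes are `c1ccc(CC[C:7]#[CH:6])cc1` and `CC(=O)N(C)C[C:7]#[CH:6]`, and both meet `[CH:1]#[N+:3][CH2-:9]`, whose C1 and C9 are each bound to N3. The reactions as drawn are `[CH:1]#[N+:3][CH2-:9].c1ccc(CC[C:7]#[CH:6])cc1>>c1ccc(CC[C:7]2=[CH:6][CH2:9][N:3]=[CH:1]2)cc1` for the benzyl member and `[CH:1]#[N+:3][CH2-:9].CC(=O)N(C)C[C:7]#[CH:6]>>CC(=O)N(C)C[C:7]1=[CH:6][CH2:9][N:3]=[CH:1]1` for the acetyl(methyl)amino member. In each, C1-C7 forms and C9-C6 forms in the same step, and the triple bonds between C7 and C6 and between C1 and N3 are double bonds in the product.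

The varied group sits on no atom that gains a bond: a methylene separates it from C7, and C7 separates that methylene from C6. What does a change at this position do to the barrier? Does it touch C1-C7, the bond at the substituted alkyne carbon, differently from C9-C6? Where does each step end?

The energies follow one convention: energies are given in electronic energy at ωB97M-V/def2-TZVP//B3LYP-D3(BJ)/def2-SVP in the gas phase and a barrier is counted from the separated molecules, unless something else is named. For the barrier, from the benzyl member to the acetyl(methyl)amino member the barrier in electronic energy above the separated molecules at ωB97M-V/def2-TZVP//B3LYP-D3(BJ)/def2-SVP in the gas phase goes down by 1.8 kcal/mol, from 8.0 kcal/mol to 6.2 kcal/mol.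

Now each transition state in turn. The charges are IAO charges and the bond orders are of Wiberg's kind, in the IAO basis, at B3LYP-D3(BJ)/def2-SVP. In the calculation, the transition state is early in both members. C7 is the reacting atom bound to the methylene that carries the varied group. How has C1-C7 come along beside C9-C6 in the member with the new group? There, at the transition state of the acetyl(methyl)amino member, C1-C7 and C9-C6 are about equally far along. The same question goes to the other member, with C9-C6 named alongside: at the transition state of the benzyl member, C9-C6 and C1-C7 are about equally far along.

What of the mean progress of the two forming bonds, the charges on the four carbons that gain a bond, and the evenness of the change? Set side by side, the two members are about the same in the mean share of their change in bond order that the two forming bonds have made, the charge on C1, the charge on C9, the charge on C7, the charge on C6 and the synchronicity, all at the transition state.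

Where does the step end? For the two ring products, the reaction energy in electronic energy between the separate, relaxed molecules of the two sides at ωB97M-V/def2-TZVP//B3LYP-D3(BJ)/def2-SVP in the gas phase for the benzyl member, -95.5 kcal/mol, is higher than that for the acetyl(methyl)amino member, -97.1 kcal/mol.

A second pair of barriers closes the answer: the barrier in electronic energy above the separated molecules at B3LYP-D3(BJ)/def2-SVP in the gas phase for the acetyl(methyl)amino member, 3.8 kcal/mol, is lower than that for the benzyl member, 5.4 kcal/mol.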